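In the step `C[N:3]([C:5](c1cccc([N+](=O)[O-])c1)=[O:9])[SiH:2](C)C>>C/[N:3]=[C:5](\c1cccc([N+](=O)[O-])c1)[O:9][SiH:2](C)C`, which bonds change between the labelled atoms, where does its barrier stand among the steps of its class, and what is to be allowed for on a next step of that class?

In the reactant, N3 carries three groups: a methyl group, a dimethylsilyl group bound through Si2, and the carbonyl carbon C5. Besides N3, Si2 bears one hydrogen and two methyl groups. C5 is double-bonded to O9 and also carries a benzene ring, which has a nitro group in the meta position. O9 is bonded to C5 alone and has no bond to silicon, and C5 stands between O9 and N3. The formal charges of the reactant stand in the nitro group, and the molecule as a whole is neutral.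

As drawn, from left to right, this step is a 1,3-shift of a silyl group from nitrogen to oxygen.

Si2-N3 breaks and Si2-O9 forms, one bond to silicon lost and one new. N3-C5, a single bond in the reactant, rises to a double bond, and C5-O9 drops to a single bond. What is new in the product `C/[N:3]=[C:5](/[O:9][SiH:2](C)C)c1cccc([N+](=O)[O-])c1` is the silyl group on O9, now a two-connected oxygen between C5 and Si2, and the double bond between N3 and C5, with the methyl group as the one other substituent on N3.

Gas phase, electronic energies, barriers from the reactant at its lowest located minimum; the geometries come from B3LYP-D3(BJ)/def2-SVP. This step's barrier reads 14.9 kcal/mol at B3LYP-D3(BJ)/def2-SVP and 14.8 kcal/mol at B3LYP-D3(BJ)/def2-TZVP, a move by -0.1 kcal/mol. Among the 185 steps of its class computed alike the median move is -0.5 kcal/mol; between -0.9 kcal/mol and -0.2 kcal/mol lie eight of ten: this step lies over the upper end of that span. Take the barrier at B3LYP-D3(BJ)/def2-SVP of a next step computed alike and add the median of its class; the barrier at B3LYP-D3(BJ)/def2-TZVP should lie within 0.4 kcal/mol of that: of the steps counted, eight of ten or more bear that out. Left as it stands, this step's 14.9 kcal/mol at B3LYP-D3(BJ)/def2-SVP lies 0.1 kcal/mol from its barrier at B3LYP-D3(BJ)/def2-TZVP; adding the median gives 14.4 kcal/mol and leaves 0.4 kcal/mol: within the allowance; on this step the median added makes the miss larger, not smaller; the allowance is the longer of the span's two sides from the median, so a step beyond the end nearer the median can still lie within the allowance. This step is itself among the 185 steps counted.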